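`C[CH2:3][OH:6].Fc1cc(F)cc([N:8]=[CH2:5])c1`

The reacting carbon C3 of the alcohol carries a methyl group, two hydrogens and the hydroxyl oxygen O6, and the imine has a bare methylene end, C5, double-bonded to N8, which stands on a phenyl ring with a fluorine at each meta position: `C[CH2:3][OH:6].Fc1cc(F)cc([N:8]=[CH2:5])c1>>C[CH:3]=[O:6].Fc1cc(F)cc([NH:8][CH3:5])c1`. The step drawn here, read from left to right, is an uncatalysed transfer of two hydrogens from an alcohol to an imine.

The alcohol is ethanol, and its two hydrogens that move sit on neighbouring atoms, H6 on O6 and H3 on C3. They end up on neighbouring atoms of the imine. H6 passes from O6 to N8: the O6-H6 bond breaks and the H6-N8 bond forms. H3 passes from C3 to C5: the H3-C3 bond breaks and the H3-C5 bond forms. C3-O6 rises to a double bond, which makes ethanol into acetaldehyde, `C[CH:3]=[O:6]`. C5-N8 drops to a single bond, and the imine becomes the amine `[CH3:5][NH:8]c1cc(F)cc(F)c1`, whose nitrogen N8 carries the former H6, the ring and C5, now a methyl group.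

The geometries are those optimised in the gas phase, and a solvent model enters by single-point energies on them; the zero of every barrier is the separated molecules; one level serves throughout, B3LYP-D3(BJ)/def2-SVP, and the energies are electronic. From the gas phase to a conductor-like polarizable continuum model of toluene this step's barrier goes from 15.7 kcal/mol to 16.8 kcal/mol, and the shift is +1.1 kcal/mol. Among the steps counted for the class, 167 in all, this change of medium moves the barrier by +0.8 kcal/mol in the median; +0.4 kcal/mol to +1.1 kcal/mol covers eight of ten steps; this step belongs to those counted and lies at the upper edge of that span. Where a further step of this class comes in, the estimate of the barrier in the conductor-like model of toluene is the value in the gas phase plus 0.8 kcal/mol; the margin on that is 0.4 kcal/mol (so far does the span reach from its median); the margin takes up the spread of the shift: how near a continuum model comes to a real solvent is another matter. Carried out on this step, the rule gives 15.7 kcal/mol plus 0.8 kcal/mol, that is 16.5 kcal/mol, and the calculation in the conductor-like model of toluene has 16.8 kcal/mol, and that leaves 0.3 kcal/mol, inside the margin; the barrier in the gas phase, left as it is, lies 1.1 kcal/mol from the value computed in the conductor-like model of toluene. B3LYP-D3(BJ)/def2-SVP puts this step's gas-phase barrier too low: on the same geometries ωB97M-V/def2-TZVP gives 27.0 kcal/mol.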